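A cyclobutanone with a methyl group next to its carbonyl carbon is split into propene and ketene: `C[C@@H:8]1[C:2](=O)[CH2:6][CH2:7]1>>C[CH:8]=[CH2:7].O=[C:2]=[CH2:6]`. How high is the barrier above the reactant, and what are the lengths of the two breaking bonds, C8-C2 and C7-C6, at the transition state? Give the answer in the following convention. Bond orders (Wiberg, IAO basis) and IAO charges are ours, at B3LYP-D3(BJ)/def2-SVP on the geometries of the data set of Grambow, Pattanaik and Green, as is any energy named at that level. The saddle point and the energies at B97-D3/def2-mSVP are that set's own: electronic energies in the gas phase, each side as the set optimised it, the molecules of a side together as one complex. The set checked that the motion of the imaginary mode fits the bonds that change, and it reports no path followed down from the saddle point.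

Read the drawing to begin with. The reactant `C[C@H:8]1[CH2:7][CH2:6][C:2]1=O` is a ring of four carbons: the carbonyl carbon C2, the methyl-bearing C8 next to it, and the two methylene carbons C6 and C7. The products are `[CH2:7]=[CH:8]C` and `[CH2:6]=[C:2]=O`. To get them, the ring has to be cut at two opposite sides: C8-C2 breaks and C7-C6 breaks. The other two sides stay, and each rises to a double bond, C8-C7 in the propene and C6-C2 in the ketene. The reacting atoms at the transition state form a ring of four atoms.

The two cuts are different in kind, one next to the carbonyl carbon and the methyl group, the other between two methylene carbons. How long is each in the ring we begin with? The optimised structure has C8-C2 at 1.55 Å in the reactant and C7-C6 at 1.56 Å. How far apart are the same atoms at the saddle point? There the calculation finds C8-C2 at 1.77 Å and C7-C6 at 2.48 Å at the transition state. Which cut has gone further in bond order? C8-C2 has made 38% of its change in bond order, and C7-C6 has made 66% of its change in bond order.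

How high is the climb? It comes out as a 44.2 kcal/mol barrier above the reactant. What does the cleavage cost overall? The computed balance is a 19.1 kcal/mol reaction energy. For the back reaction that leaves a reverse barrier of 25.1 kcal/mol above the products' complex.

The answer: a barrier of 44.2 kcal/mol above the reactant at B97-D3/def2-mSVP; C8-C2 at 1.77 Å and C7-C6 at 2.48 Å at the transition state.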